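Good morning, everyone; let us read this reaction together, and you will want the labels in front of you: `C[Se@@:7](=[O:8])[C@H:2]1CC[CH2:6]1>>C[Se:7][OH:8].C1C[CH:6]=[CH:2]1`. Begin on the left, with what sits on the atoms that react. Se7 carries three partners: a methyl group, the oxygen O8, drawn with a double bond, and the ring carbon C2. What does C2 carry? Besides Se7 it has one hydrogen and two ring neighbours, C6 and a methylene carbon. And C6, next door? It is a methylene carbon itself, and we will call one of its two hydrogens H6. Look for any other substituent on C2 or C6 and you will find none: these two carbons carry only hydrogens and ring carbons, and the selenium group stands on C2 alone.

The carbon skeleton of the reactant is a four-membered ring. On the right you find two molecules, neither with a formal charge as drawn. One is cyclobutene, which keeps that four-membered ring. The other is a small selenium compound in which a methyl group and a hydroxyl group share one selenium atom.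

As drawn, from left to right, this step is a selenoxide syn elimination.

Now, which bonds have to change between those two sides? Follow H6 to begin with. The H6-C6 bond breaks, and the H6-O8 bond forms. So the hydrogen passes from a ring carbon to the oxygen on selenium. Next, look at the selenium and its ring carbon. The C2-Se7 bond breaks, and that is how the ring parts from the selenium. What becomes of C2 and C6? Each gives up one partner, and C6-C2 rises to a double bond. Count them up: one bond forms, two break, and C6-C2 counts in neither group. Where does the oxygen end up? O8 stays on Se7, with Se7-O8 dropping from a double to a single bond, and now carries H6, which gives the hydroxyl group of the small product. The methyl group stays on Se7 throughout. The remaining two ring carbons keep their bonds. All of this is drawn as a single step, from one reactant to two products.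

How far a bond has come means the share that it has made of its change in Wiberg bond order between the path's two ends; energies are electronic, at B3LYP-D3(BJ)/def2-SVP, in the gas phase, counted from the minimum at the reactant end of the path.

This step's barrier is 21.4 kcal/mol and its reaction energy +0.2 kcal/mol.

The saddle point has H6-O8 at 1.27 Å (bond order 0.42), H6-C6 at 1.34 Å (bond order 0.47) and C2-Se7 at 2.48 Å (bond order 0.43).

At the saddle point the three forming and breaking bonds have come 50% of their way on the mean; its class, 35 steps computed alike, has a median of 46%, with eight of ten from 44% to 48%: this step lies over the upper end of that span.

Halved at the median of their reaction energies, -6.7 kcal/mol, these steps show a median of 46% at the saddle points of the more downhill half and of 47% in the other half: within a point of each other: in this class the two halves do not part; this step is of the less downhill half.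

Beside two other classes computed alike, from the most downhill on, each with its median reaction energy and the median of how far the bonds have come at its saddle points: a gas-phase insertion of a singlet carbene into the O-H bond of a single alcohol molecule, 31 steps: -60.7 kcal/mol, 59%; this step's class, 35 steps: -6.7 kcal/mol, 46%; a loss of carbon monoxide from a furan-2,3-dione to an alpha-oxoketene, 294 steps: +19.0 kcal/mol, 68%.

Eight of ten or more of the steps of this step's class keep within 2 points of its median; allow for as much on a next step of the class. This step's barrier is better taken from ωB97M-V/def2-TZVP, which on the same geometries gives 29.0 kcal/mol.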